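`CC(=O)[C:2]#[N+:5][S-:8].CC[C:3](C1CC1)=[O:6]`

The drawing puts an acetyl group on C2 of the nitrile sulfide, and an ethyl and a cyclopropyl group on the carbonyl carbon C3 of the ketone: `CC(=O)[C:2]#[N+:5][S-:8].CC[C:3](C1CC1)=[O:6]>>CC[C@@:3]1(C2CC2)[S:8][N:5]=[C:2](C(C)=O)[O:6]1`. As drawn, from left to right, this step is a 1,3-dipolar cycloaddition of a nitrile sulfide to a carbonyl group. The nitrile sulfide is a chain of three atoms, C2, N5 and S8, with a formal plus charge on N5 and a formal minus charge on S8. The ketone brings its carbonyl group, with C3 double-bonded to O6. The new C2-O6 bond forms between the carbon end of the chain and the ketone's oxygen. The new S8-C3 bond forms between the sulfur end and the carbonyl carbon. O6-C3 drops to a single bond. C2-N5 is drawn triple in the reactant and double in the product, and the product carries no formal charges. The product has a five-membered ring of C3, S8, N5, C2 and O6. In it, C3 bears four different substituents and is drawn with a defined configuration. Every barrier here is an electronic energy at B3LYP-D3(BJ)/def2-SVP; the geometries are those optimised in the gas phase, and a solvent model enters by single-point energies on them; each barrier stands above the separated molecules. This step's barrier is 4.3 kcal/mol in the gas phase and 6.1 kcal/mol in a conductor-like polarizable continuum model of toluene: the change of medium shifts the barrier by +1.8 kcal/mol. Looking at all 52 counted steps of this class, eight of ten shifts lie from +1.2 kcal/mol to +2.7 kcal/mol, around a median of +1.9 kcal/mol; this step, itself counted, lies within that span. As for a further step of this class, the barrier in the conductor-like model of toluene is estimated as the one in the gas phase plus 1.9 kcal/mol, plus or minus 0.8 kcal/mol, the farthest that the span runs from its median; no error of a continuum model is in that margin, only the spread of the shift. This step's barrier by the rule is 4.3 kcal/mol plus 1.9 kcal/mol, which is 6.2 kcal/mol, while the conductor-like model of toluene gives 6.1 kcal/mol, a distance of 0.1 kcal/mol, inside the margin; the barrier in the gas phase, left as it is, lies 1.8 kcal/mol from the value computed in the conductor-like model of toluene.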